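Two bonds have to break and two others have to gain order in `CC[C@@:4]1(c2ccc(F)cc2)[CH2:3][C:7](=O)[O:2]1>>CC[C:4](c1ccc(F)cc1)=[O:2].O=[C:7]=[CH2:3]`: C3-C4 and O2-C7 break, and C3-C7 and C4-O2 each rise to a double bond. The step drawn here, read from left to right, is a [2+2] cycloreversion of a beta-lactone to a ketene and a carbonyl compound. The reactant `CC[C@@:4]1(c2ccc(F)cc2)[CH2:3][C:7](=O)[O:2]1` is one molecule built on a four-membered ring of three carbons and one oxygen. Around that ring, O2 is joined to C4 and C7, and C3 is joined to C4 and C7. All four ring bonds therefore stand among the changes. The two that break lie on opposite edges of the ring, which divides it into two pieces: C3 stays with C7, and C4 stays with O2. C7 is the carbonyl carbon of the ring and bears, beside O2 and C3, an exocyclic oxygen through a double bond. C3 is a methylene carbon with two hydrogens and no other substituent. C4 is a quaternary carbon and a drawn stereocentre: beside O2 and C3 it bears an ethyl group and a phenyl ring with fluorine para to the point of attachment. The ethyl group, the fluorophenyl group and the exocyclic oxygen on C7 take part in none of the listed bond changes. On the right of the arrow the ring is gone and two molecules stand apart. In `[CH2:3]=[C:7]=O`, C7 carries two double bonds, one to C3 and one to its oxygen. In `CC[C:4](=[O:2])c1ccc(F)cc1`, an aryl ethyl ketone, O2 is the carbonyl oxygen on C4, and the stereocentre is gone.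

Gas phase, electronic energies, barriers from the reactant at its lowest located minimum; the geometries come from B3LYP-D3(BJ)/def2-SVP. 48.0 kcal/mol at B3LYP/def2-SVP, 47.5 kcal/mol at B3LYP-D3(BJ)/def2-SVP: this step's barrier moves by -0.5 kcal/mol between the two. Over 161 steps of the class, computed alike, that change has a median of -0.6 kcal/mol; its middle eight tenths run from -1.1 kcal/mol to 0.0 kcal/mol: this step lies inside that span. Add the class's median to a barrier at B3LYP/def2-SVP: in eight of ten or more of these steps the sum lay within 0.6 kcal/mol of the barrier at B3LYP-D3(BJ)/def2-SVP; on a next step of the class allow for as much. For this step too the sum came within the allowance: 47.4 kcal/mol, 0.1 kcal/mol from its barrier at B3LYP-D3(BJ)/def2-SVP.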